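Take the drawing and read off which groups sit where: `C=[CH:4][C:3]1(C)[N:5]=[C:7]1N(C)C>>C=[CH:4][C:7]1(N(C)C)[N:5]=[C:3]1C`. The bonds that change in this step: a carbon-carbon bond forms, a carbon-carbon bond breaks, a carbon-nitrogen single bond becomes a double bond and a carbon-nitrogen double bond becomes a single bond; the members of its class, steps that start from one molecule, drawn from two public data sets and recomputed here, share this pattern. For the class it counts which bonds change and which of them share an atom, nothing else in the molecule; no member has more than 10 non-hydrogen atoms.

What do you see in the reactant? A three-membered ring of two carbons and one nitrogen, with a double bond between C7 and N5. What sits on C3? It is the ring carbon with no double bond, and it bears two groups: a methyl group and a vinyl group. The vinyl group is attached through C4, its inner carbon, and its other end is a methylene end. What sits on C7? A dimethylamino group, attached through its nitrogen. And on N5? Nothing: the ring nitrogen bears neither a group nor a hydrogen.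

Now the changes. Which carbon bears the vinyl group in the product? C7: the bond C3-C4 breaks and the new bond C7-C4 forms. In the ring, C3-N5 rises to a double bond and C7-N5 drops to a single bond. In the product C3 bears the methyl group as its one substituent, and C7 bears both the vinyl group and the dimethylamino group.

In this class one molecule passes through the saddle point; level, geometries and harmonic frequencies: B3LYP-D3(BJ)/def2-SVP; an ideal gas, 298.15 K, 1 atm; barriers count from the minimum at the reactant end of the path. To the electronic barrier are added the changes in zero-point energy and thermal enthalpy and the entropy term, which is minus the temperature times the change in entropy. The electronic barrier of this step, 86.3 kcal/mol, becomes 82.7 kcal/mol in free energy: the correction amounts to -3.6 kcal/mol. By itself the entropy term is -0.6 kcal/mol: on one molecule's way to the saddle point, translation and nearly all rotation stay as they were. Four in five of 139 counted steps of the class show a correction from -4.0 kcal/mol to -0.6 kcal/mol, median -2.2 kcal/mol; this step's correction lies inside that range. Taking 2.2 kcal/mol off the electronic barrier of each of these steps gave the one in free energy to within 1.8 kcal/mol in at least four cases in five: the margin to keep. Checked on this step itself: 84.1 kcal/mol from the rule, 82.7 kcal/mol from the calculation, a distance of 1.4 kcal/mol, inside the margin.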